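The forecaster saw two drawn structures, the bonds that change, and the method to be used. It saw no energy, no length and no bond order. The reactant is `C=C(/C=C\C)C(F)(F)F` and the product is `C=C/C=C(\C)C(F)(F)F`; with labels on the reacting atoms the step is `FC(F)(F)[C:2](=[CH2:4])/[CH:8]=[CH:7]\[CH3:1]>>FC(F)(F)/[C:2]([CH3:4])=[CH:8]/[CH:7]=[CH2:1]`.

What do the drawings say by themselves? C1 is a methyl carbon attached to C7. C7 is doubly bonded to C8, C8 is singly bonded to C2, and C2 carries both the trifluoromethyl group and the terminal methylene carbon C4. H1 starts on C1 and ends on C4. The bond H1-C1 breaks and the bond H1-C4 forms. C1-C7 rises to a double bond, and so does C8-C2. C7-C8 drops to a single bond, and C2-C4 does as well. The product is again a conjugated diene, now with its methylene end at C1 and a methyl group on C2.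

How did the forecaster get from there to a barrier? The forecaster reasoned that a hydrogen handed from one end of a diene to the other would travel in a closed array of five carbons and the hydrogen. It expected an intrinsically costly passage, because the old bond to hydrogen should be stretched a long way while the new one is still forming. The forecaster judged the trifluoromethyl group to be a spectator that would shift the barrier only slightly. Its guess for the barrier was the one it thought usual for this class of hydrogen shift.

Where along the way would the saddle point lie? The forecaster judged the two sides to be nearly equal in energy, with the product perhaps slightly the lower. It reasoned that an almost balanced transfer between two carbon ends should give a central transition state. The two partial bonds to H1 were expected to be stretched to roughly the same length, and the forecaster thought that the one to C1 might be a touch the shorter.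

The geometry comes before any energy. At the start of the path the optimised structure has H1-C1 measuring 1.10 Å at the reactant end of the path. At the saddle point the same bond appears as H1-C1 measuring 1.41 Å at the transition state. On that distance, the forecast of 1.41 Å for H1-C1 came out exactly right, which counts as a hit.

What of the other contact of the hydrogen? The computed saddle point has H1-C4 measuring 1.44 Å. The forecast of 1.45 Å for H1-C4 came out 0.01 Å too long, which counts as a hit. When the path is finished the new methyl group shows H1-C4 measuring 1.10 Å at the product end of the path.

How far have the bonds come in terms of bond order? One convention is needed here: bond orders are Wiberg bond orders in the IAO basis and charges are IAO charges, at B3LYP-D3(BJ)/def2-SVP. In the calculation H1-C1 stands at 50% of its change in bond order at the transition state, and H1-C4 stands at 47% of its change in bond order. The carbon chain at that point shows C1-C7 with a bond order of 1.38, C7-C8 with a bond order of 1.46 and C8-C2 with a bond order of 1.42. The remaining link of the chain is C2-C4 with a bond order of 1.36. The whole set of changes comes with a synchronicity of 0.97 at the transition state, and along the path the bonds change in one stage. Concerning the place of the saddle point between the two ends, the blind forecast that the transition state would be central holds: the saddle point is central.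

Does charge gather on the moving hydrogen? The analysis has H1 with a charge of 0.14 e at the reactant end of the path and H1 with a charge of 0.15 e at the transition state.

What does the step pay back, and what does it cost? For the energies, barriers are counted from the reactant at its lowest located minimum; unless something else is named they are given in electronic energy, in the gas phase, at ωB97M-V/def2-TZVP//B3LYP-D3(BJ)/def2-SVP. The two dienes are separated by a reaction energy in electronic energy between the separate, relaxed molecules of the two sides at ωB97M-V/def2-TZVP//B3LYP-D3(BJ)/def2-SVP in the gas phase that comes to -3.5 kcal/mol. A continuum was tried as well: going from the gas phase to the SMD (solvation model based on density) continuum model of acetonitrile at B3LYP-D3(BJ)/def2-SVP, in electronic energy, moves the barrier, counted from the reactant at its lowest located minimum, by 0.6 kcal/mol, which counts as about the same. The climb itself comes out as a 37.4 kcal/mol barrier in electronic energy above the reactant at its lowest located minimum at ωB97M-V/def2-TZVP//B3LYP-D3(BJ)/def2-SVP in the gas phase. Set against this number, the blind forecast of 36.0 kcal/mol for the barrier in electronic energy above the reactant at its lowest located minimum at ωB97M-V/def2-TZVP//B3LYP-D3(BJ)/def2-SVP in the gas phase came out 1.4 kcal/mol too low, which counts as a hit.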